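What can be trusted before any energy is asked for? Only the drawing: `CC(C)(c1ccco1)[C:4]#[CH:3].C[S:6][OH:5]>>CC(C)(c1ccco1)/[CH:4]=[CH:3]/[S@@:6](C)=[O:5]`. On the left, the alkyne carbon C4 is bonded to a quaternary carbon that carries two methyl groups and a furan ring; C3, at the other end of the triple bond, holds one hydrogen. In the partner, S6 carries a methyl group and is bonded to O5, and O5 holds H5. Comparing the two sides gives the bookkeeping: C4-H5 forms, C3-S6 forms, O5-H5 breaks, S6-O5 goes from a single to a double bond, and the carbon-carbon triple bond of the left side appears as a double bond on the right. H5 thus lands on the carbon next to the quaternary centre, and sulfur on the terminal carbon. The step drawn here, read from left to right, is a syn addition of a sulfenic acid to an alkyne over five centres, giving the vinyl sulfoxide.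

That much needs no computing. What does need it is a number, and a sceptic asks three things of any barrier: how high is it, counted from where, and by which level of theory? Start with one convention. The setting, unless another is named: electronic energy, ωB97M-V/def2-TZVP//B3LYP-D3(BJ)/def2-SVP, the gas phase; a barrier is measured from the separated molecules. The saddle point carries a barrier in electronic energy above the separated molecules at ωB97M-V/def2-TZVP//B3LYP-D3(BJ)/def2-SVP in the gas phase that comes to 14.5 kcal/mol.

Are separated molecules the right starting point, though? The two partners can also sit together as a complex, the minimum at the reactant end of the path. From this minimum the saddle point carries a barrier in electronic energy above the complex of the two partners at ωB97M-V/def2-TZVP//B3LYP-D3(BJ)/def2-SVP in the gas phase that comes to 21.2 kcal/mol. How far apart do the two zeros lie at the level of the geometries? Counted from the complex of the two partners the barrier in electronic energy at B3LYP-D3(BJ)/def2-SVP in the gas phase is 9.8 kcal/mol higher than counted from the separated molecules. One caution: in a basis of this size each partner borrows the other's basis functions once the two are close, which lowers the complex and the transition state by a few kcal/mol against the separated molecules (basis-set superposition).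

Next comes the method. What becomes of the count when the structures stay fixed and only the level of theory is exchanged? One set of structures, the saddle point and the minima on both sides as optimised at B3LYP-D3(BJ)/def2-SVP, gives a barrier in electronic energy above the separated molecules in the gas phase of 8.0 kcal/mol at B3LYP-D3(BJ)/def2-SVP, 14.9 kcal/mol at B3LYP/6-31G(d), 7.0 kcal/mol at PBE0-D3(BJ)/def2-TZVP, 12.9 kcal/mol at ωB97X-D/def2-SVP and 14.5 kcal/mol at ωB97M-V/def2-TZVP. Each level can then be held against the one that produced the geometries. For the first of them, from B3LYP-D3(BJ)/def2-SVP to B3LYP/6-31G(d)//B3LYP-D3(BJ)/def2-SVP the barrier, counted from the separated molecules, rises by 6.9 kcal/mol; both barriers are in electronic energy in the gas phase. Turning to the second, from B3LYP-D3(BJ)/def2-SVP to PBE0-D3(BJ)/def2-TZVP//B3LYP-D3(BJ)/def2-SVP the barrier, counted from the separated molecules, moves by 1.0 kcal/mol, which counts as about the same; both barriers are in electronic energy in the gas phase. As for the third, from B3LYP-D3(BJ)/def2-SVP to ωB97X-D/def2-SVP//B3LYP-D3(BJ)/def2-SVP the barrier, counted from the separated molecules, rises by 4.9 kcal/mol; both barriers are in electronic energy in the gas phase.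

And where does the step lead? The path closes with a -24.9 kcal/mol reaction energy in electronic energy between the minima at the two ends of the path at ωB97M-V/def2-TZVP//B3LYP-D3(BJ)/def2-SVP in the gas phase. The geometry level has a -16.9 kcal/mol reaction energy in electronic energy between the minima at the two ends of the path at B3LYP-D3(BJ)/def2-SVP in the gas phase.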